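The structures in `C(/C)=C(\[C@@](OCC(F)(F)F)([NH2+:9]CCC)[O-:6])N1C([C@@H]2[C@@H](C1=O)CCCC2)=O.[O:1]=[c:7]1cccc[nH:3]1>>C/C=C(\N1C(=O)[C@@H]2[C@H](CCCC2)C1=O)[C@]([OH:6])([NH:9]CCC)OCC(F)(F)F.[n:3]1[c:7]([OH:1])cccc1` place O6, with a formal negative charge, and N9, with a formal positive charge, on one carbon of the substrate. That carbon also bears a trifluoroethoxy group and an alkene carbon that carries an imide nitrogen. N9 bears a propyl group and H9. In the pyridone, N3 bears H3 and is bonded to C7, which carries O1. In kind, the step is a proton relay through 2-pyridone that turns a zwitterionic tetrahedral adduct into the neutral one. O6-H3 forms and H9-O1 forms, while N9-H9 breaks and N3-H3 breaks. H3 is bonded to N3 in the reactants and to O6 in the products. H9 is bonded to N9 in the reactants and to O1 in the products.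

The forecaster judged an alkoxide and an ammonium on one carbon to be a high-energy arrangement. The forecaster reasoned that these charges would have nothing but the pyridone bridge to stabilise them. The forecaster expected tight contacts in the reactant, with H3 stretched towards O6 and H9 leaning towards O1. Proton motion and slight compression of the heavy atoms should then be nearly all that is required, and the barrier should be low. The forecaster reasoned that the pull of the alkoxide would be the driving force. The N3-H3 bond should therefore be clearly stretched at the transition state. Developing negative charge on the pyridone should make O1 basic enough to pull H9 from N9. At the transition state H9 should sit closer to N9, with H9-O1 a short contact and no formed bond.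

How long are the four bonds at the transition state? The saddle point shows an O6-H3 separation of 1.15 Å and H9-O1 at 1.51 Å and N9-H9 at 1.09 Å and N3-H3 at 1.35 Å in the transition state. On the H9-O1 distance, the guess of 1.50 Å for H9-O1 is 0.01 Å shorter than the calculated value. The forecast of 1.22 Å for N3-H3 is 0.13 Å shorter than the calculated value. The reactant side has N9-H9 measuring 1.04 Å in the path's first minimum and an N3-H3 distance of 1.05 Å at the reactant end. The product side has O6-H3 measuring 0.99 Å in the path's last minimum and an H9-O1 distance of 1.01 Å at the path's product end.

In the next lines, GFN2-xTB provided the bond orders, of Wiberg's kind. How far have these bonds changed at the saddle point? The two forming bonds appear as O6-H3 with a bond order of 0.50 in the transition state and H9-O1 with a bond order of 0.18. The two breaking bonds appear as N9-H9 with a bond order of 0.71 and N3-H3 with a bond order of 0.36. In the pyridone ring, the carbon-oxygen bond appears as O1-C7 with a bond order of 1.38.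

How high does the barrier lie? Numbers mean gas-phase electronic energy, counted from the minimum on the reactant side, unless noted; at the start of the path the molecules form one complex. OrbMol v2 (a neural network potential) provided both geometries and energies. The calculation puts the step at a barrier of 3.8 kcal/mol. The blind guess of 3.0 kcal/mol for the barrier lies 0.8 kcal/mol under the calculated value. The energy balance of the step is a reaction energy of -1.9 kcal/mol between the two end minima, where the products remain together as one complex. The path started from a single starting conformer. The potential imitates ωB97M-V/def2-TZVPD. A correction fitted to DFT on steps of this kind lowered the energy of the saddle point by three tenths of a kcal/mol.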